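Which bonds have to be made and broken in `Clc1cccc([CH2:4][C:1]Cl)c1>>Clc1cccc(/[CH:4]=[CH:1]/Cl)c1`? Reading the labels on the two sides, H4-C1 forms and H4-C4 breaks. C4-C1 rises to a double bond. These three changes are the whole of the step, and every other bond stands on the right as it stands on the left.

The step drawn here, read from left to right, is a 1,2-shift of hydrogen in a singlet carbene.

What is the molecule on the left? It is `Cl[C:1][CH2:4]c1cccc(Cl)c1`, a chain of two carbon atoms on a benzene ring. C1 is the end of that chain, and as drawn it has two neighbours: a chlorine atom and C4. C4 has four neighbours: C1, the benzene ring and two hydrogen atoms, one of which is H4. The molecule carries no formal charge.

What is the molecule on the right? It is `Cl/[CH:1]=[CH:4]/c1cccc(Cl)c1`, a neutral isomer of the reactant with the same atoms. C1 now has three neighbours: the chlorine atom, the former H4 and C4. C4 also has three: C1, the benzene ring and the one hydrogen atom that remains on it. As drawn, the chlorine atom on C1 and the benzene ring on C4 stand trans across the double bond.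

Where does H4 travel? C1 and C4 are bonded to each other on both sides of the arrow, so H4 passes between two neighbouring atoms. No third atom receives it, and the carbon skeleton keeps its connections.

What does the step bear at its reacting atoms? C1 bears chlorine, on the left and on the right alike. C4 bears the aryl group and the hydrogen atom that stays in place. That aryl group is a benzene ring with a chlorine atom of its own, meta to the ring carbon joined to C4. The three changes of the step lie among C1, C4 and H4.

Counted from the minimum at the reactant end of the path, the energies are electronic, at B3LYP-D3(BJ)/def2-SVP in the gas phase; how far a bond has come is measured by the share made of its change in Wiberg bond order from end to end of the path. The barrier comes to 8.2 kcal/mol, the reaction energy to -64.8 kcal/mol. The saddle point has H4-C1 at 1.34 Å (bond order 0.42) and H4-C4 at 1.29 Å (bond order 0.48). On the mean the two forming and breaking bonds have come 43% of their way at the saddle point; the 74 steps of its class computed alike show a median of 48%, eight of ten between 38% and 52%: this step lies inside that span. Cut in two at their median reaction energy, -53.6 kcal/mol, these steps part so: the more downhill half has its saddle points at a median of 44%, the other half at 51%: in this class the bonds have come less far at the saddle points of the more downhill steps; this step is of the more downhill half. Its class beside two others computed alike, in the order of their median reaction energies; each gives that median and the median of how far the bonds have come at the saddle points: this step's class, 74 steps: -53.6 kcal/mol, 48%; a [2,3]-sigmatropic rearrangement of an allylic sulfoxide or selenoxide (the Mislow-Evans type), 43 steps: -10.6 kcal/mol, 45%; a 1,3-dipolar cycloaddition of nitrous oxide to an alkene, 75 steps: +0.9 kcal/mol, 42%. In this step's class the bonds have come within 10 points of the class's median in eight of ten or more of the steps: so much to allow for on a next step of the class; less far the more downhill that next step is. At the more reliable ωB97M-V/def2-TZVP the median reaction energy for the [2,3]-sigmatropic rearrangement of an allylic sulfoxide or selenoxide would be about -2 kcal/mol in place of -10.6 kcal/mol. At ωB97M-V/def2-TZVP the median reaction energy for the 1,3-dipolar cycloaddition of nitrous oxide to an alkene would be about -5 kcal/mol in place of +0.9 kcal/mol, so over half of the steps counted for it are downhill, not uphill. By experiment, the equilibrium between an allylic sulfoxide and its sulfenate usually lies on the side of the sulfoxide.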